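The diene `[CH2:2]=[CH:5]/[CH:1]=[CH:7]\Cl` carries a chlorine atom on its terminal carbon C7, while the other terminus, C2, is an unsubstituted methylene end. In the enone `C[C:6]1=[CH:3]CCC1=O` the ring double bond C6-C3 lies next to the ketone group, and C6 bears both the methyl group and the carbonyl carbon. Two new bonds, C2-C6 and C7-C3, form and close a six-membered carbocycle fused to the five-membered ketone ring in `C[C@:6]12[CH2:2][CH:5]=[CH:1][C@H:7](Cl)[C@H:3]1CCC2=O`. C5-C1 rises to a double bond, while C2-C5, C1-C7 and C6-C3 drop to single bonds. At the endo transition state the reacting atoms form a ring of six atoms.

The forecaster reasoned that the conjugated ketone activates the double bond of the enone. It reasoned that the chlorine both donates and withdraws, so that the diene would gain only weak activation. The forecaster expected the new bond at the substituted C6 to be slowed, since a quaternary carbon is created there. The chlorine next to the ring fusion should add to the cost, and the diene would first have to reach its reactive shape. For the reaction energy the forecaster argued that turning two pi bonds into two sigma bonds should release much energy. It thought that the quaternary centre, the cis ring fusion and the lost conjugation of the ketone would trim that release.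

For the energies, the level is ωB97M-V/def2-TZVP//B3LYP-D3(BJ)/def2-SVP in the gas phase and the energies are given in electronic energy, unless something else is named; a barrier is counted from the separated molecules. The saddle point stands at a barrier of 26.8 kcal/mol in electronic energy above the separated molecules at ωB97M-V/def2-TZVP//B3LYP-D3(BJ)/def2-SVP in the gas phase. On the height of the climb: the blind forecast of 25.0 kcal/mol for the barrier in electronic energy above the separated molecules at ωB97M-V/def2-TZVP//B3LYP-D3(BJ)/def2-SVP in the gas phase came out 1.8 kcal/mol too low, which counts as a hit. The two sides of the equation are linked by a reaction energy in electronic energy between the separate, relaxed molecules of the two sides at ωB97M-V/def2-TZVP//B3LYP-D3(BJ)/def2-SVP in the gas phase that comes to -40.1 kcal/mol. The blind forecast of -31.0 kcal/mol for the reaction energy in electronic energy between the separate, relaxed molecules of the two sides at ωB97M-V/def2-TZVP//B3LYP-D3(BJ)/def2-SVP in the gas phase came out 9.1 kcal/mol too high.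

The same saddle point can be counted from another zero, the complex that diene and enone form, which yields a barrier of 28.6 kcal/mol in electronic energy above the complex of the two partners at ωB97M-V/def2-TZVP//B3LYP-D3(BJ)/def2-SVP in the gas phase. At the level of the geometries, counted from the complex of the two partners the barrier in electronic energy at B3LYP-D3(BJ)/def2-SVP in the gas phase is 4.2 kcal/mol higher than counted from the separated molecules. The depth of the complex is no sharp number here: in a double-zeta basis close partners borrow each other's basis functions, and that lowers both the complex and the transition state by a few kcal/mol against the separated molecules.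

The zero is now kept at the separated molecules and the level is varied: on the geometries optimised at B3LYP-D3(BJ)/def2-SVP, the saddle point's and those of the minima on both sides, the barrier in electronic energy above the separated molecules in the gas phase comes to 19.2 kcal/mol at B3LYP-D3(BJ)/def2-SVP, 22.6 kcal/mol at M06-2X/6-31G(d), 26.3 kcal/mol at M06-2X/def2-TZVP, 28.7 kcal/mol at ωB97X-D/def2-TZVP and 26.8 kcal/mol at ωB97M-V/def2-TZVP. Against the geometry's own level the shifts are these: set against B3LYP-D3(BJ)/def2-SVP, M06-2X/6-31G(d)//B3LYP-D3(BJ)/def2-SVP raises the barrier, counted from the separated molecules, by 3.4 kcal/mol, both in electronic energy in the gas phase. With the same functional in the other basis, set against B3LYP-D3(BJ)/def2-SVP, M06-2X/def2-TZVP//B3LYP-D3(BJ)/def2-SVP raises the barrier, counted from the separated molecules, by 7.1 kcal/mol, both in electronic energy in the gas phase. Finally, set against B3LYP-D3(BJ)/def2-SVP, ωB97X-D/def2-TZVP//B3LYP-D3(BJ)/def2-SVP raises the barrier, counted from the separated molecules, by 9.6 kcal/mol, both in electronic energy in the gas phase.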